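The groups on the reacting atoms can be read directly from the drawn reaction, `CCCC(=O)[N:3]=[S@:9](C)[CH2:7][CH:8]=[CH2:2]>>CCCC(=O)[N:3]([CH2:2][CH:8]=[CH2:7])[S:9]C`. As drawn, from left to right, this step is a [2,3] rearrangement of an allyl sulfilimine to an N-allyl sulfenamide. In the reactant, S9 bears a methyl group and an allyl group attached through C7, and a double bond joins it to N3. N3 carries a butanoyl group, with its carbonyl carbon bonded directly to the nitrogen. S9 is drawn as a stereocentre. Within the allyl group, C7 is a methylene carbon bonded to S9, C8 is the methine carbon next to it, and C2 is the methylene end of the double bond to C8. The C7-S9 bond breaks, and the C2-N3 bond forms at the other end of the allyl group. The C2-C8 bond drops to a single bond, and C8-C7 rises to a double bond. In the product, N3 bears the butanoyl group, the allyl group attached through C2, and S9 by a single bond; S9 has the methyl group and N3 as its two neighbours, and C7 is the new methylene end of the alkene. On geometries from B3LYP-D3(BJ)/def2-SVP throughout: electronic energies in the gas phase, with barriers from the reactant at its lowest located minimum. 23.1 kcal/mol at M06-2X/def2-TZVP, 24.9 kcal/mol at ωB97M-V/def2-TZVP: this step's barrier moves by +1.8 kcal/mol between the two. The class's own record, 70 steps computed alike: a median move of +1.3 kcal/mol, eight of ten from +0.8 kcal/mol to +1.7 kcal/mol: this step lies over the upper end of that span. The class's median added to the barrier at M06-2X/def2-TZVP estimates the barrier at ωB97M-V/def2-TZVP for a next step computed alike, 0.5 kcal/mol being the allowance: in the class itself that held for eight of ten or more of the steps. By themselves this step's two barriers differ by 1.8 kcal/mol; counting the median in, the sum is 24.4 kcal/mol, the distance 0.5 kcal/mol: within the allowance; the allowance is the longer of the span's two sides from the median, so a step beyond the end nearer the median can still lie within the allowance. This step is itself among the 70 steps counted.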